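Bonds to make and break, reading `Cl[C:3]1=[CH:8][CH2:4][CH2:11][CH:6]=[CH:13]1.CN1C(=O)[CH:2]=[CH:12]C1=O>>Cl[c:3]1[cH:8][cH:4][cH:11][cH:6][cH:13]1.CN1C(=O)[CH2:2][CH2:12]C1=O` from left to right: H4-C2 and H11-C12 form, H4-C4 and C11-H11 break.

As drawn, from left to right, this step is a transfer of two hydrogens from a dihydroarene to an alkene, drawn as one step.

The molecule that gives up the hydrogens is `Cl[C:3]1=[CH:8][CH2:4][CH2:11][CH:6]=[CH:13]1`, a six-membered carbon ring with one chlorine on it. Its ring runs C3, C8, C4, C11, C6, C13 and back to C3. C3-C8 and C6-C13 are the two double bonds as drawn, joined through the single bond C13-C3. C4 and C11 are the two neighbouring methylene carbons that close the ring between those double bonds. H4 sits on C4 and H11 sits on C11, and each of these carbons carries one further hydrogen that stays in place. The chlorine stands on C3, which bears no hydrogen. Between C3 and C4 stands C8 alone; between C3 and C11 stand C13 and C6. C4 and C11 are thus different carbons as drawn, and the two hydrogens leave from different surroundings.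

The molecule that takes up the hydrogens is `CN1C(=O)[CH:2]=[CH:12]C1=O`, a five-membered imide ring with a methyl group on its nitrogen. C2 and C12 are its two alkene carbons. Each carries one hydrogen and is bonded to a carbonyl carbon, and the two carbonyl carbons are linked through the nitrogen. The two ends of this alkene are alike as drawn.

H4 goes from C4 to C2, and H11 goes from C11 to C12, so each alkene carbon receives one hydrogen from one of the two methylene carbons. C2-C12 drops to a single bond, and the imide becomes `CN1C(=O)CCC1=O`, with two methylene carbons where the alkene carbons stood. On the other side, C4-C11 gains double-bond character, as do C4-C8, C11-C6 and C13-C3. The ring of the dihydroarene ends as the benzene ring of `Cl[c:3]1[cH:8][cH:4][cH:11][cH:6][cH:13]1`, with the chlorine still on C3. The carbon-chlorine bond, both carbonyl groups and the methyl group stand unchanged on both sides of the arrow.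

How far have H4-C2, H11-C12, H4-C4 and C11-H11 come at the saddle point?

At B3LYP-D3(BJ)/def2-SVP in the gas phase: electronic energies, counted from the complex of the two partners; a bond's progress is the share made of its change in Wiberg bond order between the path's two ends. The step has a barrier of 22.5 kcal/mol and a reaction energy of -43.8 kcal/mol. The saddle point in numbers: H4-C2 1.46 Å (bond order 0.37), H11-C12 1.50 Å (bond order 0.34), H4-C4 1.30 Å (bond order 0.54) and C11-H11 1.29 Å (bond order 0.56). 40%: so far, on the mean, the four forming and breaking bonds have come at the saddle point; over 33 steps of the class, computed alike, the median is 40%, and the middle eight tenths run from 39% to 41%: this step lies at that median. Of these steps the half with a reaction energy of -39.0 kcal/mol or under has its saddle points at a median of 40%, the other half at 41%: within a point of each other: in this class the two halves do not part; this step is of the more downhill half. Three classes, computed alike and ordered by their median reaction energies, each with that median and, behind it, the median of how far the bonds have come at its saddle points: this step's own class, 33 steps: -39.0 kcal/mol, 40%; 131 steps of the kind a transfer of two hydrogens from formic acid to a carbonyl group, drawn as one step: -17.1 kcal/mol, 42%; 73 steps of the kind a selenoxide syn elimination: -6.7 kcal/mol, 46%. On a next step of this step's class allow for one point to either side of the class's median: eight of ten or more of its steps lie within that. With the geometries unchanged, a better level, ωB97M-V/def2-TZVP, gives this step a barrier of 32.3 kcal/mol.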